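`CC(=O)[N-:2]/[N+:1](C)=[N:7]/C.C[C:9](CC#N)=[CH2:6]>>CC(=O)[N:2]1[N:1](C)[N:7](C)[CH2:6][C@:9]1(C)CC#N`

`CC(=O)[N-:2]/[N+:1](C)=[N:7]/C.CO[C:9](C)=[CH2:6]>>CO[C@:9]1(C)[N:2](C(C)=O)[N:1](C)[N:7](C)[CH2:6]1`

The two reactions drawn here belong to one class: read from left to right, each is a 1,3-dipolar cycloaddition of an azimine to an alkene.

One group separates the two reactions: on C9 of the alkene, the cyanomethyl member carries a cyanomethyl group, joined through its methylene carbon, and the methoxy member carries a methoxy group, joined through its oxygen. The rest of the two drawings is identical. The azimine is the same molecule in both members, a chain of three nitrogens: N2 bears an acetyl group and the formal negative charge, N1 bears a methyl group and the formal positive charge, and N7, doubly bonded to N1, bears a methyl group. The alkene has a methylene end, C6, doubly bonded to C9, and C9 also bears a methyl group. In both members the new bonds are N7-C6 and N2-C9. The changed group therefore sits directly on an atom that gains a bond. No bond breaks as drawn: N7-N1 drops to a single bond, and C6-C9 drops to a single bond. Each product is a saturated five-membered ring of N2, N1, N7, C6 and C9, with no formal charges. In that ring C9 holds N2, C6, the methyl group and the changed group.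

Both media use one set of geometries, optimised in the gas phase; which barrier is the lower is said only for gaps over 1.0 kcal/mol; the barriers are given in electronic energy, all of them at B3LYP-D3(BJ)/def2-SVP; the two barriers have the same kind of zero: the separated molecules. In the gas phase one finds a barrier of 4.2 kcal/mol for the cyanomethyl member and of 8.7 kcal/mol for the methoxy member: the cyanomethyl member has the lower barrier, by 4.5 kcal/mol. The cyanomethyl member's barrier stands at 10.0 kcal/mol and the methoxy member's at 11.8 kcal/mol in a conductor-like polarizable continuum model of acetonitrile: the cyanomethyl member has the lower barrier, by 1.8 kcal/mol. Between the gas phase and the conductor-like model of acetonitrile the two barriers move by +5.8 kcal/mol (the cyanomethyl member) and +3.1 kcal/mol (the methoxy member); the methoxy member's barrier less the cyanomethyl member's makes a gap of +4.5 kcal/mol before the change and of +1.8 kcal/mol after, a move of 2.7 kcal/mol. Among 133 counted pairs that 124 reactions of the class form, by size, the median move is 4.8 kcal/mol for a barrier and 1.0 kcal/mol for a gap, and eight gaps of ten move by 1.9 kcal/mol or less; 78 of the pairs have a gap that is called in the gas phase: in the conductor-like model of acetonitrile the order is kept in 51 of these, turned round in 3 and too close to call in 24; this pair is one of those counted. Where a further pair of the class comes in, the gap in the gas phase stands for the gap in the conductor-like model of acetonitrile, give or take 1.9 kcal/mol in eight cases of ten; the barriers themselves move at least twice as far: 4.8 kcal/mol in the median against 1.0 kcal/mol; what is counted is what the change of medium does to a pair's gap, not the error of the continuum model. Worked on this pair: a move of 2.7 kcal/mol, beyond the allowance of 1.9 kcal/mol; the pair's order holds: the cyanomethyl member has the lower barrier in the gas phase and in the conductor-like model of acetonitrile.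

How often such an estimate holds was counted on some computed cases of the class; for further cases it may hold less often.

The members are compared by their exo transition states, and the endo ones are left out. Endo and exo go by the alkene's methyl group here, and not by the group that is varied. B3LYP-D3(BJ)/def2-SVP puts the gas-phase barriers too low: on the same geometries ωB97M-V/def2-TZVP gives 12.6 kcal/mol for the cyanomethyl member and 17.3 kcal/mol for the methoxy member.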